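Student: When this oxygen-bridged ring system falls apart, which bonds go on each path, and how high is each barrier?

Tutor: Let us begin with what the two paths share, the starting structure `COC(=O)c1ccc([C:1]2=[CH:7][C@@H:3]3O[C@H:5]2[CH:8]=[CH:4]3)cc1`. Its six-membered carbon ring carries a single oxygen bridge. That oxygen links the bridgehead carbons C3 and C5. Two carbon-carbon double bonds run between these bridgeheads: one joins C1 and C7, with the aryl ring and its ester group on C1, and the other joins C4 and C8. The fork lies in which of these two-carbon bridges departs.

On path 2, C3-C7 and C5-C1 break: `COC(=O)c1ccc([C:1]2=[CH:7][C@@H:3]3O[C@H:5]2[CH:8]=[CH:4]3)cc1>>COC(=O)c1ccc([C:1]#[CH:7])cc1.o1[cH:3][cH:4][cH:8][cH:5]1`. Here C1 and C7 leave with the aryl ring as the alkyne `C#Cc1ccc(C(=O)OC)cc1`, and the oxygen stays with C3, C4, C8 and C5 in plain furan, `[cH:8]1[cH:4][cH:3]o[cH:5]1`. On path 1, C3-C4 and C5-C8 break: `COC(=O)c1ccc([C:1]2=[CH:7][C@@H:3]3O[C@H:5]2[CH:8]=[CH:4]3)cc1>>COC(=O)c1ccc(-[c:1]2[cH:7][cH:3]o[cH:5]2)cc1.[CH:4]#[CH:8]`. Now C4 and C8 leave as acetylene, `C#C`, and the aryl ring stays on C1 of the furan `COC(=O)c1ccc(-c2ccoc2)cc1`. Each path therefore breaks two bonds and ends in a furan ring and an alkyne, and the aryl ring goes with the alkyne in one case and with the furan in the other.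

Three things are open. What do the breaking bonds measure at each transition state? How high does each barrier stand? And what sets the two transition states apart? One convention for what comes: the charges are IAO charges and the bond orders are of Wiberg's kind, in the IAO basis, at B3LYP-D3(BJ)/def2-SVP.

Start with path 2, and pull the bridgeheads away from C7 and C1. The optimised structure has lengths of 1.90 Å for C3-C7 and 2.44 Å for C5-C1 at the transition state of path 2. Now take path 1, where the bridgeheads part from C4 and C8 and the aryl-bearing bridge stays in place. The calculation finds lengths of 2.24 Å for C3-C4 and 2.08 Å for C5-C8 at the transition state of path 1.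

Next come the heights of the two barriers. Barriers are counted from the reactant at its lowest located minimum; unless something else is named they are given in electronic energy, in the gas phase, at ωB97M-V/def2-TZVP//B3LYP-D3(BJ)/def2-SVP. Set side by side, the barrier in electronic energy above the reactant at its lowest located minimum at ωB97M-V/def2-TZVP//B3LYP-D3(BJ)/def2-SVP in the gas phase on path 2, 41.9 kcal/mol, and that on path 1, 41.6 kcal/mol, are about the same. Put as a gap, the barrier in electronic energy above the reactant at its lowest located minimum at ωB97M-V/def2-TZVP//B3LYP-D3(BJ)/def2-SVP in the gas phase of path 1 and that of path 2 lie 0.3 kcal/mol apart, which counts as about the same. What can be said between the two? Path 1 and path 2 lie too close to name a winner.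

Now look at the transition states themselves, one question at a time. Inside path 2, C3-C7 at the transition state of path 2, 1.90 Å, is shorter than C5-C1, 2.44 Å. Which of the two has come further toward breaking? At the transition state of path 2, C5-C1 is further along than C3-C7. Turning to path 1, C5-C8 at the transition state of path 1, 2.08 Å, is shorter than C3-C4, 2.24 Å. Where does each saddle point stand between its reactant and its products? In the calculation, the transition state is central in both paths.

What about the charges on the bridgeheads, the atoms present on both routes? The two paths are about the same in the charge on C3 and the charge on C5, all at the transition state. The atoms that depart are another matter. The two alkyne carbons that carry the aryl ring away appear as C1 with a charge of -0.05 e at the transition state of path 2 and C7 with a charge of -0.20 e. The pair that departs as acetylene appears as C8 with a charge of -0.21 e at the transition state of path 1 and C4 with a charge of -0.22 e.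

And the products, once they have separated? The reaction energy in electronic energy between the separate, relaxed molecules of the two sides at ωB97M-V/def2-TZVP//B3LYP-D3(BJ)/def2-SVP in the gas phase on path 1, 16.4 kcal/mol, is higher than that on path 2, 14.4 kcal/mol. There is one other pair of barriers to set beside the first: the barrier in electronic energy above the reactant at its lowest located minimum at B3LYP-D3(BJ)/def2-SVP in the gas phase on path 2, 34.6 kcal/mol, is lower than that on path 1, 36.9 kcal/mol.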